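On the drawing, `C[C:2]1=[C:1](c2ccoc2)[CH2:3][C:7](=[O:4])[CH2:6]1>>C[C:2]([C:1](c1ccoc1)=[CH2:3])=[CH2:6].[C-:7]#[O+:4]`, the carbonyl carbon C7 carries O4 and stands between two methylene carbons, C3 and C6. The starting material is a cyclic ketone with five atoms in its ring and one carbon-carbon double bond in that ring. The double bond joins C1 and C2. C1 stands next to C3 and bears a furan ring, attached through a furan carbon that has no bond to the furan oxygen. C2 stands next to C6 and bears a methyl group. Each methylene carbon carries two hydrogens and no other group. Both ring bonds at the carbonyl carbon are lost in this step: C3-C7 breaks and C6-C7 breaks, and C7 leaves with O4 as carbon monoxide, where C7-O4 is drawn as a triple bond in place of the ketone's double bond. What stays behind is an open chain of four carbons, C3, C1, C2 and C6: C3-C1 and C2-C6 each rise to a double bond, C1-C2 drops to a single bond, and C3 and C6 are now the methylene ends of a diene.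

Of this reaction's class 32 reactions are computed by us and summarised on a card (the numbers of one class's reactions, counted together); each is, as drawn, a cheletropic loss of carbon monoxide from a cyclic ketone to a diene; without exception they start from a 3-cyclopentenone with a chloro, methoxycarbonyl, methyl, phenyl or trifluoromethyl group on one double-bond carbon and an aryl or hetaryl group on the other. From one of the card's reactions to the next the group on the other double-bond carbon changes. Measured from the minimum at the reactant end of the path, every barrier here is an electronic energy at ωB97M-V/def2-TZVP//B3LYP-D3(BJ)/def2-SVP in the gas phase. The card's median barrier is 57.3 kcal/mol, and eight of ten of its barriers lie between 55.0 kcal/mol and 58.1 kcal/mol. Estimating each member by the median of all the others gives a mean absolute error of 0.9 kcal/mol, and 81% of the members come out within two kcal/mol. Left out in its turn, this reaction is given 57.3 kcal/mol. 58.8 kcal/mol is the barrier from this reaction's own calculation. Against the card's middle eight tenths this barrier lies over the span's upper end. The estimate came out 1.5 kcal/mol too low, a miss larger than the card's mean error of 0.9 kcal/mol. The card tells the two breaking bonds by their length: in each of its reactions the shorter one and the longer one; at the saddle point, the shorter breaking bond (C3-C7 here): between 2.07 Å and 2.12 Å in eight of ten of the card's reactions, 2.09 Å by the card's estimate, 2.08 Å in the calculation; the longer breaking bond (C6-C7 here): between 2.13 Å and 2.19 Å in eight of ten of the card's reactions, 2.16 Å by the card's estimate, 2.17 Å in the calculation.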